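`Br[c:2]1o[cH:7][cH:4][cH:3]1.c1cc(C[CH:6]=[O:5])co1`

The one position that varies in this series is the group on C2 of a furan ring, and four groups are tried there: bromo in `Brc1ccco1`, ethyl in `CCc1ccco1`, methoxy in `COc1ccco1` and methylthio in `CSc1ccco1`. Each of these furans meets the same aldehyde, `O=CCc1ccoc1`, which carries a second furan ring at the end of a methylene link. That second ring stays as drawn throughout. With the bromo member as the drawn case, the reaction is `Br[c:2]1o[cH:7][cH:4][cH:3]1.c1cc(C[CH:6]=[O:5])co1>>Br[C@:2]12O[C@H:7]([CH:4]=[CH:3]1)[C@H:6](Cc1ccoc1)[O:5]2`.

The labels are shared by all four members. In the reacting furan, C2 and C7 are the two ring carbons bonded to the ring oxygen, while C3 and C4 lie between them, with C3 bonded to C2 and C4 bonded to C7. In the aldehyde, C6 is the carbonyl carbon and O5 its oxygen. Two bonds form in every member: C7-C6, from a furan carbon to the carbonyl carbon, and C2-O5, from the other furan carbon to the carbonyl oxygen. Around them the drawing shifts: C6-O5 drops to a single bond, C3-C2 drops to a single bond, C7-C4 drops to a single bond, and C4-C3 rises to a double bond. At the transition state the reacting atoms form a ring of six atoms in each member: C2, C3, C4, C7, C6 and O5. The product is a bridged two-ring skeleton: the ring oxygen still links C2 and C7, and the new six-membered ring runs through C3 and C4 on one side and through O5 and C6 on the other.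

What differs sits directly on a reacting atom. The varied group is bonded to C2, the carbon that takes up O5, while C7, the carbon that takes up C6, bears a hydrogen in every member. The group stays on C2 through the reaction, and in the product C2 holds four bonds to atoms other than hydrogen: the group, the ring oxygen, C3 and O5. As drawn, the members sort by the atom that joins the group to C2. In the ethyl member that atom is a carbon; in the bromo member it is a bromine with nothing beyond it. The methoxy and methylthio members form a pair: oxygen in one and sulfur in the other, each with a methyl group behind it.

Three questions are open. How high is the barrier for each group on C2? Which other quantity changes from member to member along with it? And how far has each of the two new bonds come at the transition state?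

What follows is electronic energy at ωB97M-V/def2-TZVP on geometries from B3LYP-D3(BJ)/def2-SVP in the gas phase, with each barrier counted from the separated molecules, wherever nothing else is named. In rising order of the barrier in electronic energy above the separated molecules at ωB97M-V/def2-TZVP//B3LYP-D3(BJ)/def2-SVP in the gas phase: the methoxy member, 13.8 kcal/mol; the methylthio member, 19.4 kcal/mol; the ethyl member, 20.5 kcal/mol; the bromo member, 23.3 kcal/mol. The series covers a range of 9.5 kcal/mol between the lowest and the highest value of the barrier in electronic energy above the separated molecules at ωB97M-V/def2-TZVP//B3LYP-D3(BJ)/def2-SVP in the gas phase in the series.

The reaction energy is the first quantity to place beside these barriers. Every member converts a furan and an aldehyde into the same bridged skeleton, and the products differ in the group on C2. In rising order of the reaction energy in electronic energy between the separate, relaxed molecules of the two sides at ωB97M-V/def2-TZVP//B3LYP-D3(BJ)/def2-SVP in the gas phase: the methoxy member, -7.0 kcal/mol; the ethyl member, -1.6 kcal/mol, and the bromo member, -1.2 kcal/mol, about the same; the methylthio member, 0.2 kcal/mol. Does the reaction energy go along with the barrier here? Among the four members, in three of the five pairs that differ in both, the lower barrier in electronic energy above the separated molecules at ωB97M-V/def2-TZVP//B3LYP-D3(BJ)/def2-SVP in the gas phase goes with the lower reaction energy between the separate, relaxed molecules of the two sides, in the other two with the higher: the two do not go one way together; in one further pair the barrier differs though the reaction energy does not. Next come the two new bonds at the transition state.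

Bond orders are Wiberg bond orders in the IAO basis, at B3LYP-D3(BJ)/def2-SVP. Where on the path does the transition state stand in these reactions? The transition state is central in all four members. Which of the two new bonds has come further in the bromo and ethyl members? C7-C6 is further along than C2-O5 at the transition state of the bromo member, and at the transition state of the ethyl member, C2-O5 is less advanced than C7-C6. And in the pair with oxygen or sulfur on C2? At the transition state of the methoxy member, C2-O5 is less advanced than C7-C6, and at the transition state of the methylthio member, C7-C6 is further along than C2-O5. How much of its change has C7-C6 made in each member? In rising order of the share of its change in bond order that C7-C6 has made at the transition state: the ethyl member, 64%, and the bromo member, 65%, and the methoxy member, 66%, about the same; the methylthio member, 77%. And C2-O5, the bond at the carbon that bears the group? In rising order of the share of its change in bond order that C2-O5 has made at the transition state: the methoxy member, 28%; the bromo member, 37%, and the methylthio member, 37%, and the ethyl member, 38%, about the same.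

Shares of bond order are one measure of each new bond; the distances between the bonding atoms are another. In rising order of the length of C7-C6 at the transition state: the methylthio member, 1.72 Å; the methoxy member, 1.82 Å, and the bromo member, 1.84 Å, and the ethyl member, 1.85 Å, about the same. At the carbon with the varied group, the distance to O5 is the one to look at. In rising order of the length of C2-O5 at the transition state: the bromo member, 2.03 Å, and the ethyl member, 2.03 Å, about the same; the methylthio member, 2.09 Å; the methoxy member, 2.15 Å. And does the C2-O5 distance at the transition state go along with the barrier? Among the four members, in every pair that differs in both, the lower barrier in electronic energy above the separated molecules at ωB97M-V/def2-TZVP//B3LYP-D3(BJ)/def2-SVP in the gas phase goes with the longer C2-O5 distance at the transition state; in one further pair the barrier differs though that distance does not.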